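`CC[C:8]#[C:5][C:1](C)(C)[O:7][S:4]C`

Let us start with what is drawn on the board. On the left, C1 carries two methyl groups and O7, and it is joined to C5, one end of a carbon-carbon triple bond. The other end of that triple bond, C8, carries an ethyl group. O7 is bonded to S4, and S4 carries a methyl group. We write the step out in full: `CC[C:8]#[C:5][C:1](C)(C)[O:7][S:4]C>>CC[C:8](=[C:5]=[C:1](C)C)[S@:4](C)=[O:7]`. The step drawn here, read from left to right, is a [2,3]-sigmatropic rearrangement of a propargylic sulfenate to an allenyl sulfoxide.

Now we read the changes off the two sides. C8-S4 forms and C1-O7 breaks. As drawn, C5-C1 rises to a double bond, O7-S4 rises to a double bond, and C8-C5 goes from triple to double. At the saddle point the reacting atoms form a ring of five atoms: C1, C5, C8, S4 and O7. That saddle point and the minima on both sides are optimised at B3LYP-D3(BJ)/def2-SVP, and every other level on our list is a single point on those structures.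

So we have three questions. How high is the barrier at each level? What reaction energy goes with each level? And how far does each barrier stand from the one at the geometry's own level?

The setting, unless another is named: electronic energy, B3LYP-D3(BJ)/def2-SVP, the gas phase, with a barrier measured from the reactant at its lowest located minimum. We begin at the geometry's own level, with a barrier of 19.2 kcal/mol at B3LYP-D3(BJ)/def2-SVP in the gas phase, in electronic energy, above the reactant at its lowest located minimum. Changing the basis set, we write down a barrier of 18.1 kcal/mol at B3LYP-D3(BJ)/6-31G(d)//B3LYP-D3(BJ)/def2-SVP in the gas phase, in electronic energy, above the reactant at its lowest located minimum. The next name on our list brings a barrier of 28.2 kcal/mol at M06-2X/6-31G(d)//B3LYP-D3(BJ)/def2-SVP in the gas phase, in electronic energy, above the reactant at its lowest located minimum. Beneath it we put a barrier of 22.0 kcal/mol at ωB97M-V/def2-TZVP//B3LYP-D3(BJ)/def2-SVP in the gas phase, in electronic energy, above the reactant at its lowest located minimum. Two entries remain, and the first of them is a barrier of 24.4 kcal/mol at ωB97X-D/6-311+G(d,p)//B3LYP-D3(BJ)/def2-SVP in the gas phase, in electronic energy, above the reactant at its lowest located minimum. Our list of barriers closes with a barrier of 21.1 kcal/mol at ωB97X-D/def2-TZVP//B3LYP-D3(BJ)/def2-SVP in the gas phase, in electronic energy, above the reactant at its lowest located minimum.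

Now the reaction energies, in the same order. For the step as drawn, the geometry's own level has a reaction energy of 6.3 kcal/mol at B3LYP-D3(BJ)/def2-SVP in the gas phase, in electronic energy, between the reactant and the product, each at its lowest located minimum. Beside it we write a reaction energy of 3.7 kcal/mol at B3LYP-D3(BJ)/6-31G(d)//B3LYP-D3(BJ)/def2-SVP in the gas phase, in electronic energy, between the reactant and the product, each at its lowest located minimum. The next entry is a reaction energy of 10.9 kcal/mol at M06-2X/6-31G(d)//B3LYP-D3(BJ)/def2-SVP in the gas phase, in electronic energy, between the reactant and the product, each at its lowest located minimum. Then we have a reaction energy of -0.4 kcal/mol at ωB97M-V/def2-TZVP//B3LYP-D3(BJ)/def2-SVP in the gas phase, in electronic energy, between the reactant and the product, each at its lowest located minimum. Two remain on this side of the board: a reaction energy of 5.8 kcal/mol at ωB97X-D/6-311+G(d,p)//B3LYP-D3(BJ)/def2-SVP in the gas phase, in electronic energy, between the reactant and the product, each at its lowest located minimum and a reaction energy of -3.3 kcal/mol at ωB97X-D/def2-TZVP//B3LYP-D3(BJ)/def2-SVP in the gas phase, in electronic energy, between the reactant and the product, each at its lowest located minimum.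

That leaves the third question, and we take the levels once more in the same order. We begin with the change of basis set: from B3LYP-D3(BJ)/def2-SVP to B3LYP-D3(BJ)/6-31G(d)//B3LYP-D3(BJ)/def2-SVP the barrier, counted from the reactant at its lowest located minimum, falls by 1.1 kcal/mol; both barriers are in electronic energy in the gas phase. Moving along the list, from B3LYP-D3(BJ)/def2-SVP to M06-2X/6-31G(d)//B3LYP-D3(BJ)/def2-SVP the barrier, counted from the reactant at its lowest located minimum, rises by 9.0 kcal/mol; both barriers are in electronic energy in the gas phase. For the entry after that, from B3LYP-D3(BJ)/def2-SVP to ωB97M-V/def2-TZVP//B3LYP-D3(BJ)/def2-SVP the barrier, counted from the reactant at its lowest located minimum, rises by 2.8 kcal/mol; both barriers are in electronic energy in the gas phase. Then, from B3LYP-D3(BJ)/def2-SVP to ωB97X-D/6-311+G(d,p)//B3LYP-D3(BJ)/def2-SVP the barrier, counted from the reactant at its lowest located minimum, rises by 5.2 kcal/mol; both barriers are in electronic energy in the gas phase. And for the last name on the board, from B3LYP-D3(BJ)/def2-SVP to ωB97X-D/def2-TZVP//B3LYP-D3(BJ)/def2-SVP the barrier, counted from the reactant at its lowest located minimum, rises by 1.9 kcal/mol; both barriers are in electronic energy in the gas phase.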